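In `O=[C:7]=[CH:5]Br.COC[CH:8]=[O:9]>>COC[C@H:8]1[C@H:5](Br)[C:7](=O)[O:9]1`, the bonds that have to be made are C5-C8 and C7-O9. Nothing breaks outright: C5-C7 drops to a single bond, and C8-O9 drops to a single bond. As drawn, from left to right, this step is a [2+2] cycloaddition of a ketene with a carbonyl compound to a beta-lactone. On the left stands bromoketene: C5 bears the bromine and one hydrogen and is doubly bonded to C7, the ketene carbon, which also carries a doubly bonded oxygen. Beside it stands methoxyacetaldehyde, whose aldehyde carbon C8 bears one hydrogen and a methoxymethyl group and is doubly bonded to O9. On the right stands a single molecule, a lactone with a four-membered ring. Its ring runs from C5 through C7 and O9 to C8 and back to C5. C7 is now the lactone carbonyl carbon, with O9 as the ring oxygen, and C5 and C8 are stereocentres, each drawn with a defined configuration.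

A reaction energy is the difference between the separate, relaxed molecules of the two sides; one set of geometries, optimised at B3LYP-D3(BJ)/def2-SVP, serves both levels; all energies are electronic energies in the gas phase. From B3LYP/def2-SVP to B3LYP-D3(BJ)/def2-SVP this step's reaction energy goes from -34.2 kcal/mol to -38.8 kcal/mol: a shift of -4.6 kcal/mol. Among the 383 steps counted for this class, the median shift is -5.6 kcal/mol, with eight of ten between -7.2 kcal/mol and -4.3 kcal/mol; among those counted, this step lies inside that span. For a further step of this class, the class's rule gives its reaction energy at B3LYP-D3(BJ)/def2-SVP as the one at B3LYP/def2-SVP less 5.6 kcal/mol; the margin is 1.6 kcal/mol (how far the span above reaches from its median); the margin tells how well the one level can stand in for the other in this class, not how accurate either is. This step by the rule: -34.2 kcal/mol less 5.6 kcal/mol comes to -39.8 kcal/mol; the calculation at B3LYP-D3(BJ)/def2-SVP has -38.8 kcal/mol, 1.0 kcal/mol away, inside the margin.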